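`COC(=O)c1ccc([C@@:2]2(C)[CH:5]=[CH:9][O:8]2)cc1`

The bonds to be made and broken lie among O8, C2, C5 and C9, in the reaction as drawn: `COC(=O)c1ccc([C@@:2]2(C)[CH:5]=[CH:9][O:8]2)cc1>>COC(=O)c1ccc(/[C:2](C)=[CH:5]\[CH:9]=[O:8])cc1`. As drawn, from left to right, this step is a four-electron ring opening of a 2H-oxete.

The reactant, `COC(=O)c1ccc([C@@:2]2(C)[CH:5]=[CH:9][O:8]2)cc1`, holds a four-membered ring of C2, C5, C9 and O8. Within that ring C2 is the saturated carbon, bonded to O8 and C5. C5 and C9 are joined by a double bond and carry one hydrogen each, and O8 links C9 to C2 through two single bonds. C2 is a stereocentre: beyond its two ring bonds it bears a methyl group and a benzene ring, and the drawing fixes one configuration there. That benzene ring carries a methyl ester group at the position opposite C2. C5 bears nothing beyond its hydrogen and its two ring neighbours, and C9 likewise.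

One bond breaks outright: O8-C2, the ring bond between the oxygen and the substituted carbon. No connection appears between atoms that were apart in the reactant, and the benzene ring, the ester group and the methyl group stand outside the list of changes. The other three changes are changes of order along the chain of atoms that remains. C5-C2 rises to a double bond. C9-C5 drops to a single bond. O8-C9 rises to a double bond.

The product, `COC(=O)c1ccc(/[C:2](C)=[CH:5]\[CH:9]=[O:8])cc1`, is an open-chain aldehyde. Its new features are the terminal carbonyl group at C9, with O8 now bonded to C9 alone, and the double bond C5-C2, which makes C2 an alkene carbon bearing the methyl group and the benzene ring, with C9 drawn on the same side of that double bond as the benzene ring.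

Both barriers count from the reactant at its lowest located minimum, at B3LYP-D3(BJ)/def2-SVP, with geometries and harmonic frequencies of that level, as an ideal gas at 298.15 K and 1 atm; in this class one molecule passes through the saddle point. From electronic to Gibbs free energy a barrier adds three changes: zero-point energy, thermal enthalpy, and entropy times minus the temperature. A correction of -1.9 kcal/mol leads from 21.9 kcal/mol in electronic energy to 20.0 kcal/mol in free energy. The entropy term alone comes to -0.3 kcal/mol: a single molecule keeps its translation and nearly all its rotation on the way to the saddle point. 212 reactions counted for the class: a median correction of -1.9 kcal/mol, four in five between -2.6 kcal/mol and -1.0 kcal/mol; here it lies inside that range. Among these reactions a correction of -1.9 kcal/mol brought the electronic barrier to the one in free energy, within a margin of 0.9 kcal/mol, in at least four cases in five. 21.9 kcal/mol less 1.9 kcal/mol leaves 20.0 kcal/mol; computed: 20.0 kcal/mol; the gap, 0.0 kcal/mol, lies inside the margin.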